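`[CH3:1][OH:9].Fc1ccc([C:5](C2CC2)=[O:2])cc1>>[CH2:1]=[O:9].Fc1ccc([C@H:5](C2CC2)[OH:2])cc1`

`[CH3:1][OH:9].c1coc([C:5](C2CC2)=[O:2])c1>>[CH2:1]=[O:9].c1coc([C@H:5](C2CC2)[OH:2])c1`

The two reactions shown share their class: either one, taken from left to right as drawn, is an uncatalysed transfer of two hydrogens from an alcohol to a carbonyl group.

The single change between the two structures is the group on C5: a 4-fluorophenyl group in the 4-fluorophenyl member, a 2-furyl group in the 2-furyl member. In each member the left-hand side holds methanol, with H1 on C1 and H9 on O9, and a ketone that joins C5 to O2 and carries a cyclopropyl ring on C5. The right-hand side holds formaldehyde, made of C1 and O9, and an alcohol in which C5 bears the former H1 and O2 bears the former H9. Two bonds are present on the right-hand side alone: H1-C5 and H9-O2. Two are gone from it: H1-C1 and O9-H9. C5-O2 is drawn double on the left-hand side and single on the right-hand side, and C1-O9 is drawn single on the left-hand side and double on the right-hand side. The changed group is bonded to C5 on both sides: it sits directly on an atom whose bonds change. The 2-furyl ring has five ring atoms, with its oxygen next to the carbon of attachment; the 4-fluorophenyl ring has six, with the fluorine para to that carbon.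

The structures of reactants and products were optimised once, at B3LYP-D3(BJ)/def2-SVP, and their harmonic frequencies come from that level too; a difference of 1.0 kcal/mol or less is too close to call; above that, the lower reaction energy is the more negative or less positive one; the four reaction energies are computed at B3LYP-D3(BJ)/def2-SVP for the gas phase; a reaction energy is, for both members, the difference between the separate, relaxed molecules of the two sides, left-hand side subtracted from right-hand side; in the free energies the temperature is 298.15 K and each molecule is an ideal gas at 1 atm.

For the reaction energy in electronic energy the calculation returns 14.1 kcal/mol for the 4-fluorophenyl member and 15.9 kcal/mol for the 2-furyl member; the difference comes to 1.8 kcal/mol, and the lower value belongs to the 4-fluorophenyl member.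

In free energy the reaction energy of the 4-fluorophenyl member is 14.2 kcal/mol and that of the 2-furyl member 15.5 kcal/mol: the 4-fluorophenyl member is lower in reaction energy by 1.3 kcal/mol.

Subtracting the 4-fluorophenyl member's reaction energy from the 2-furyl member's gives the energy of a formal exchange: the 2-furyl member's reaction forwards, the 4-fluorophenyl member's backwards.

As the kind of energy changes, the 4-fluorophenyl member's reaction energy shifts by +0.1 kcal/mol, the 2-furyl member's by -0.4 kcal/mol; the difference between the two changes by 0.5 kcal/mol, from +1.8 kcal/mol to +1.3 kcal/mol.

For this class the count runs over 242 pairs, which draw on 215 reactions: 0.4 kcal/mol is the median size of a difference's change, 0.9 kcal/mol that of a reaction energy's shift; in eight pairs out of ten the change is 0.9 kcal/mol or less; of 153 pairs with a lower member in electronic energy, that member is still the lower in free energy in 142, the other one in none, and the call is too close in 11; that count includes this pair.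

For one more pair from the class, no correction is applied: the difference in electronic energy is taken over in free energy, and eight times out of ten that misses by 0.9 kcal/mol or less; the ranking is kept in 142 of 153 ranked pairs; the 0.4 kcal/mol of a difference compares with 0.9 kcal/mol for a reaction energy on its own: at least double; agreement between the two settings is counted; the accuracy of the harmonic treatment is a separate matter.

This pair: a change of 0.5 kcal/mol in the difference, within the 0.9 kcal/mol that covers eight pairs in ten; the ranking is the same both times: the 4-fluorophenyl member lies lower in electronic energy and in free energy.

How often such an estimate holds was counted on some computed cases of the class; for further cases it may hold less often.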